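`C[S@@:6]([CH2:9][CH:4]=[CH2:5])=[N:1]S(=O)(=O)C1OCCO1`

I start with the drawing. S6 carries a methyl group and an allyl chain, and a double bond joins it to N1. N1 bears a sulfonyl group. The sulfonyl sulfur bears a dioxolane ring. In the allyl chain, C9 is the methylene end tied to S6, C4 is the middle carbon, and C5 is the free methylene end of the double bond. I write the step down: `C[S@@:6]([CH2:9][CH:4]=[CH2:5])=[N:1]S(=O)(=O)C1OCCO1>>C[S:6][N:1](S(=O)(=O)C1OCCO1)[CH2:5][CH:4]=[CH2:9]`.

As drawn, from left to right, this step is a [2,3] rearrangement of an allyl sulfilimine to an N-allyl sulfenamide.

I list what must change. C5-N1 forms. C9-S6 breaks. C4-C9 rises to a double bond. C5-C4 drops to a single bond, and so does S6-N1. The methyl group and the dioxolane ring stay as drawn.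

Now the expectations. The forecaster reasoned that the sulfonyl group would pull electron density from N1. It pictured the sulfur-nitrogen bond as a charge-separated ylide. The forecaster expected a neutral sulfenamide to lie clearly lower in energy than that reactant. It concluded that the transition state should be early. The forecaster thought C9-S6 the weak and long bond. It expected C9-S6 to break ahead of the forming C5-N1. The forecaster reasoned that the cyclic array of atoms would be easily reached. It expected a facile barrier for that reason. It expected the path to run in one stage, through a single transition state.

Now I turn to the calculation. Unless something else is named, an energy here is an electronic energy at B3LYP-D3(BJ)/def2-SVP in the gas phase and a barrier is counted from the minimum at the reactant end of the path. By bond order is meant the Wiberg bond order in the IAO basis.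

I take C5-N1 and C9-S6 as my two gauges. At 2% of the stretch of the path in which the bonds change, the electronic energy at B3LYP-D3(BJ)/def2-SVP in the gas phase is 3.4 kcal/mol above the minimum at the reactant end of the path, with C5-N1 at 2.80 Å (bond order 0.05), C9-S6 at 1.96 Å (0.74).

Where does the transition state lie? The transition state lies at 44% of the stretch of the path in which the bonds change. The blind forecast that the transition state would be early does not hold: the two forming and breaking bonds have made 41% of their change in bond order at the transition state, on average: by that measure (under 40% early, over 60% late) it is central; where it lies on the way, in per cent of the stretch, is another measure.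

How high is that saddle? One answer is a barrier of 20.0 kcal/mol at ωB97M-V/def2-TZVP//B3LYP-D3(BJ)/def2-SVP in the gas phase, in electronic energy, above the minimum at the reactant end of the path. The other is a barrier of 9.9 kcal/mol at B3LYP-D3(BJ)/def2-SVP in the gas phase, in electronic energy, above the minimum at the reactant end of the path. The blind forecast of 18.0 kcal/mol for the barrier in electronic energy above the minimum at the reactant end of the path at B3LYP-D3(BJ)/def2-SVP in the gas phase proved 8.1 kcal/mol too high.

Do C9-S6 and C5-N1 change together or one after the other? The blind forecast that C9-S6 would change before C5-N1 along the path holds: along the path C9-S6 changes before C5-N1. I check each bond on its own. C9-S6 has made half of its change by 40% of the stretch of the path in which the bonds change, and C5-N1 has made half of its change by 63% of that stretch.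

As for the shape of the whole path, the blind forecast that the path would run in one stage holds: the path runs in one stage.

I return to C5-N1 and C9-S6. At 76% of the stretch of the path in which the bonds change, the electronic energy at B3LYP-D3(BJ)/def2-SVP in the gas phase is 3.1 kcal/mol above the minimum at the reactant end of the path, with C5-N1 at 1.88 Å (bond order 0.66), C9-S6 at 2.72 Å (0.12). At 76% of that stretch the path is not yet at its end: the energy there lies 28.4 kcal/mol above the minimum at the product end of the path. The step has a -25.3 kcal/mol reaction energy at B3LYP-D3(BJ)/def2-SVP in the gas phase, in electronic energy, between the minima at the two ends of the path. The def2-SVP basis is too small for the bonds of oxidised sulfur. With the geometries unchanged, a better level, ωB97M-V/def2-TZVP, gives this step a reaction energy of -17.6 kcal/mol.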